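In `F[C:7](=[CH2:4])[N-:8][N+:5]#[C:2]c1ccccc1>>F[C:7]1=[N:8][N:5]=[C:2](c2ccccc2)[CH2:4]1`, a fluorine atom sits on C7 and a phenyl group on C2, while C4 carries two hydrogens and no other group. The reactant is an open chain of five atoms, running C4, C7, N8, N5, C2, with the phenyl group beyond its C2 end. C4 is doubly bonded to C7, N8 is singly bonded to C7 and to N5, and N5 is triply bonded to C2. The drawing places a formal negative charge on N8 and a formal positive charge on N5. The fluorine-bearing C7 stands between the methylene end and the negatively charged nitrogen. In the single step drawn, C2-C4 forms and joins the two ends of the chain. In the same step, C7-C4 drops to a single bond, N8-C7 rises to a double bond and C2-N5 drops to a double bond. The product is a neutral five-membered ring with two adjacent nitrogen atoms. Within it, C4 is a ring methylene group, singly bonded to C2 and to C7. We have computed 34 reactions of this reaction's class ourselves and counted them into a card (a summary in numbers, counted over reactions of one class); as drawn, each of them is a 1,5-electrocyclisation of an N-vinyl nitrile imine; they all start from an N-vinyl nitrile imine with phenyl on the nitrile carbon and a group on the vinyl carbon that bears nitrogen. Electronic energies throughout, at ωB97M-V/def2-TZVP//B3LYP-D3(BJ)/def2-SVP in the gas phase; barriers are measured from the minimum at the reactant end of the path. The card's barriers: median 13.3 kcal/mol; eight in ten from 11.8 kcal/mol to 14.4 kcal/mol. The card's test on itself: each member is left out in turn and given the median of the others; the mean absolute error is 0.8 kcal/mol, and 91% of the estimates lie within two kcal/mol. Made without this reaction, the estimate is 13.3 kcal/mol. This reaction's barrier from the calculation itself is 14.8 kcal/mol. This barrier lies over the upper end of the span in which eight of ten of the card's barriers lie. The estimate is 1.5 kcal/mol too low; this miss is larger than the card's mean error, 0.8 kcal/mol. At the saddle point, for C2-C4 the card's middle eight tenths run from 2.39 Å to 2.45 Å, the card's estimate is 2.42 Å, the calculated length 2.41 Å.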